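Student: What happens when the substrate meets the cyclobutene, and how large is the barrier?

Tutor: Let us begin with the drawn structures: `O=C(O)[C@@H](c1nonc1O)NC(c1ccc(cc1)-[c:8]1[n:10][n:6][c:5](C)[n:9][n:1]1)=O.[CH:2]1CC[CH:4]=1>>[C@@:8]12(c3ccc(C(=O)N[C@H](c4nonc4O)C(=O)O)cc3)[N:10]=[N:6][C@:5]([C@@H:2]3[C@H:4]2CC3)([N:9]=[N:1]1)C`. On the left stands a six-membered ring of C5, N6, N10, C8, N1 and N9, so it holds four nitrogens and two carbons. C5 carries a methyl group, and C8 carries a benzene ring with an amide in its para position. The second molecule is a four-membered ring with a double bond between C2 and C4. On the right, C8-C4 is a new bond and C5-C2 is a new bond. C4-C2 turns into a single bond. N10-C8, C8-N1, C5-N6 and C5-N9 drop to single bonds as well, while N6-N10 and N1-N9 each rise to a double bond. All four nitrogens remain in the product.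

The reaction is a cycloaddition of an alkene to a tetrazine, as far as the bicycle that still holds nitrogen.

How far can the drawing carry you? The forecaster saw the drawings, the bonds that change, the method and what was asked, but no number. The forecaster reasoned that the four ring nitrogens would give the ring a very low-lying acceptor orbital. It thought that the cyclobutene should react somewhat more readily than an ordinary alkene. The forecaster expected the methyl group to lower the reactivity of the ring slightly. It expected the aryl group to offset part of that. It judged that the ring would pay a real cost in giving up its aromatic character. It assumed that dispersion attraction between the partners would lower the value, and that no entropy penalty would enter an electronic energy. From these points the forecaster inferred its figure for the barrier.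

The forecaster expected the two new bonds to be unequal at the saddle point. It reasoned that the aryl group on C8 would prefer conjugation with a planar ring carbon. It expected C5, with only its methyl group, to pyramidalize more readily. It also reasoned that the aryl ring would stabilise any charge or spin building up at C8. The forecaster concluded that C5-C2 should be the shorter bond and C8-C4 the longer.

Now to the calculation. A neural network potential named OrbMol v2 supplied both geometries and energies. The potential aims to copy ωB97M-V with def2-TZVPD. A small network taught on like steps at the potential's target DFT level corrected geometries and energies alike. Barriers count from the isolated molecules, in gas-phase electronic energy.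

Take the height of the step. For this step the computation gives a barrier that comes to 8.9 kcal/mol. The blind forecast of 11.0 kcal/mol for the barrier was 2.1 kcal/mol too high. The step as drawn carries a -29.5 kcal/mol reaction energy between the isolated, relaxed molecules of both sides. One starting conformer stands behind the barrier.

Bond orders (Wiberg) and charges come from GFN2-xTB. How far have the bonds changed at the saddle point? The two new bonds show a bond order of 0.28 for C8-C4 at the transition state and a bond order of 0.32 for C5-C2. The double bond of the cyclobutene stands at a bond order of 1.52 for C4-C2. Around C8 the ring has a bond order of 1.22 for N10-C8 and a bond order of 1.24 for C8-N1. Around C5 it has a bond order of 1.22 for C5-N6 and a bond order of 1.23 for C5-N9. The two nitrogen pairs carry a bond order of 1.55 for N6-N10 and a bond order of 1.54 for N1-N9. The substrate has taken up electron density at the transition state, and the cyclobutene has given up electron density at the transition state.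

Now the lengths. The product has a C8-C4 separation of 1.55 Å at the product end of the path and C5-C2 measuring 1.54 Å at the product end of the path. The saddle point shows C5-C2 measuring 2.11 Å. The guess of 2.19 Å for C5-C2 ended up 0.08 Å too long. The same structure has a C8-C4 separation of 2.17 Å in the transition state. The forecast of 2.29 Å for C8-C4 lay 0.12 Å too long.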